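What can be read off the drawn structures before anything is assumed? In `O=[C:1]=[CH:6]Br` the bromine sits on C6, and C6 is doubly bonded to C1, which carries an oxygen of its own. C6 also bears one hydrogen. In `C=[C:7]=[O:5]` C7 stands between a methylene end and O5, doubly bonded to both. So each partner brings a central carbon with an oxygen on it, and only one of the two terminal carbons carries a halogen.

Which atoms must meet, and which bonds have to change? C6 has to reach C7, and O5 has to reach C1. Two bonds form, C6-C7 and C1-O5. C6-C1 drops to a single bond, and C7-O5 drops to a single bond. The product `C=[C:7]1[O:5][C:1](=O)[C@@H:6]1Br` is drawn with a four-membered ring. In it the methylene stays on C7, the bromine stays on C6, and C1 keeps its carbonyl oxygen. O5 now links C7 to C1.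

The step drawn here, read from left to right, is a [2+2] cycloaddition of two ketenes to a 4-alkylidene beta-lactone (the diketene type).

What would one expect from these structures alone, with no energy in hand? The forecaster reasoned that the bromine lone pairs would make C6 a better nucleophile, which is probably mistaken, since they push π density towards C1 rather than C6. It expected C6 to attack C7, the natural electrophilic site of a ketene. The forecaster reasoned that the carbon-carbon bond would form first. It pictured C1-O5 closing afterwards, once charge had built up on O5 and C1. The forecaster expected C6-C7 to be largely formed at the saddle point while C1-O5 should still be long. The forecaster concluded that the path would run in two stages through a single saddle point. It judged that saddle point to be central. The forecaster thought the step should be feasible under heat but not fast, and it assumed that the bromine would help somewhat.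

What has to be known to test all this? The height of the saddle point, its place on the path, and the state of the two new bonds at given points. Two conventions have to be fixed beforehand. Unless something else is named, an energy here is an electronic energy at B3LYP-D3(BJ)/def2-SVP in the gas phase, and a barrier is counted from the complex of the two partners. For the bonds, the bond orders are of Wiberg's kind, in the IAO basis.

How do the two contacts between the partners stand on the climb? The distances and bond orders at one point of the path are the thing to look at. At 25% of the stretch of the path in which the bonds change the electronic energy at B3LYP-D3(BJ)/def2-SVP in the gas phase is 20.5 kcal/mol above the complex of the two partners, with C6-C7 at 1.94 Å (bond order 0.37), C1-O5 at 2.47 Å (0.08).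

One point is only one place on the path, and the saddle point still has to be located. Where is the top of the climb, and how high is it? The transition state comes at 33% of the stretch of the path in which the bonds change. The calculation finds there a barrier of 21.9 kcal/mol in electronic energy above the complex of the two partners at B3LYP-D3(BJ)/def2-SVP in the gas phase. Beside it stands a barrier of 22.6 kcal/mol in electronic energy above the complex of the two partners at ωB97M-V/def2-TZVP//B3LYP-D3(BJ)/def2-SVP in the gas phase. On the height, the blind forecast of 24.0 kcal/mol for the barrier in electronic energy above the complex of the two partners at B3LYP-D3(BJ)/def2-SVP in the gas phase lies 2.1 kcal/mol over the calculated value. The blind forecast that the transition state would be central does not hold: judged by how far the bond changes have come, the transition state is early.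

Do the two new bonds change one after the other, or in one movement? A sceptic looks at each bond on its own. C6-C7 is half changed at 31% of the stretch of the path in which the bonds change, and C1-O5 is half changed at 66% of that stretch. On the sequence, the blind forecast that C6-C7 would change before C1-O5 along the path holds: along the path C6-C7 changes before C1-O5.

What is there to see beyond the top of the climb? The contact to look at now is C1-O5, beside C6-C7. At 49% of the stretch of the path in which the bonds change the electronic energy at B3LYP-D3(BJ)/def2-SVP in the gas phase is 17.4 kcal/mol above the complex of the two partners, with C6-C7 at 1.60 Å (bond order 0.81), C1-O5 at 2.19 Å (0.28). The point at 49% of that stretch is not the path's end: its energy stands 43.3 kcal/mol above the minimum at the product end of the path. The step has a -25.9 kcal/mol reaction energy in electronic energy between the minima at the two ends of the path at B3LYP-D3(BJ)/def2-SVP in the gas phase. The blind forecast that the path would run in two stages does not hold: the path runs in one stage.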